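In `C1CC1[N+:3](=[CH2:9])[O-:2].c1coc([C:7]#[N:6])n1>>c1coc([C:7]2=[N:6][CH2:9][N:3](C3CC3)[O:2]2)n1`, two bonds have to be made, C9-N6 and O2-C7, and none has to be broken. As drawn, from left to right, this step is a 1,3-dipolar cycloaddition of a nitrone to a cyano group. The nitrone carries a cyclopropyl group on N3, which bears the formal positive charge, while O2 bears the formal negative charge and C9 is a methylene end doubly bonded to N3. The other molecule is an oxazole with a cyano group on the ring carbon between the ring oxygen and the ring nitrogen; C7 is the cyano carbon, triply bonded to N6. C9-N3 drops to a single bond. N6-C7 drops to a double bond, and C7 has O2 and the oxazole carbon as its single-bonded neighbours in the product. The new ring of the product has five atoms, C7, N6, C9, N3 and O2, and no atom of the product carries a formal charge. N3 ends as a neutral nitrogen bonded to O2, C9 and the cyclopropyl carbon. Every structure stays as optimised in the gas phase; a solvent model changes the energy alone; a barrier is counted from the separated molecules; the barriers told here are electronic energies, all at B3LYP-D3(BJ)/def2-SVP. For this step the calculation gives a barrier of 9.5 kcal/mol in the gas phase and of 12.5 kcal/mol in a conductor-like polarizable continuum model of acetonitrile: a change of +3.0 kcal/mol. Among the steps counted for the class, 56 in all, the shift of the barrier has +4.1 kcal/mol as its median and +1.6 kcal/mol to +6.2 kcal/mol as the span of eight in ten; this step is one of the counted; it lies within that span. When a further step of the class is taken up, the barrier in the conductor-like model of acetonitrile is estimated as the one in the gas phase plus 4.1 kcal/mol; the margin that goes with the estimate is 2.5 kcal/mol, the span's greatest distance from the median; such a margin leaves the continuum model's own error aside; at 2.5 kcal/mol the margin is over half of the median's 4.1 kcal/mol: the rule says which way the barrier shifts rather than how far. With this step's own numbers the rule reads 9.5 kcal/mol plus 4.1 kcal/mol, or 13.6 kcal/mol; the calculation in the conductor-like model of acetonitrile gives 12.5 kcal/mol, a distance of 1.1 kcal/mol, inside the margin; with nothing added the gap would be 3.0 kcal/mol.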